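`FC(F)(F)[C:7]#[N+:2][O-:6].O=C1C=CC(=O)[CH:5]=[C:8]1Cl`

The bonds change in a ring of five atoms: C7, N2 and O6 from the nitrile oxide, C5 and C8 from the quinone. The first partner is `FC(F)(F)[C:7]#[N+:2][O-:6]`, a linear chain in which C7 carries the trifluoromethyl group and is triply bonded to N2, with O6 at the other end bearing the formal negative charge. The second partner is `O=C1C=CC(=O)[CH:5]=[C:8]1Cl`, a six-membered ring with two carbonyl groups. Its C5-C8 double bond has a hydrogen on C5 and the chlorine on C8. The other double bond of the quinone takes no part here.

The product is `O=C1C=CC(=O)[C@H:5]2[C:7](C(F)(F)F)=[N:2][O:6][C@@:8]12Cl`. Two new bonds appear in it. C7-C5 forms between the carbon end of the nitrile oxide and the hydrogen-bearing carbon of the quinone. O6-C8 forms between the oxygen end and the chlorine-bearing carbon. In the drawing, C7-N2 goes from triple to double, and C5-C8 drops to a single bond. The new five-membered ring is fused to the quinone ring along that bond, and C8 ends up holding chlorine, oxygen and two carbons.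

A synthetic chemist has three plain questions about this. How high is the hill? Where on the way from reactants to product does its top lie? And do the carbon-carbon bond and the carbon-oxygen bond close together, or one after the other?

Two conventions come before any number. For the energies, what follows is electronic energy at B3LYP-D3(BJ)/def2-SVP in the gas phase wherever nothing else is named, with each barrier counted from the complex of the two partners. For the bonding, charges are IAO charges and bond orders are Wiberg bond orders in the IAO basis.

The height comes next. The path itself shows a barrier in electronic energy above the complex of the two partners at B3LYP-D3(BJ)/def2-SVP in the gas phase that comes to 12.5 kcal/mol. On the same geometries the second method delivers a barrier in electronic energy above the complex of the two partners at ωB97M-V/def2-TZVP//B3LYP-D3(BJ)/def2-SVP in the gas phase that comes to 15.9 kcal/mol.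

As for the place of the top, the transition state comes at 28% of the stretch of the path in which the bonds change.

Now follow the two new bonds beyond the top. The thing to look at is the distance from C7 to C5 beside the distance from O6 to C8, and the bond order that goes with each. In the calculation, at 48% of the stretch of the path in which the bonds change the electronic energy at B3LYP-D3(BJ)/def2-SVP in the gas phase is 5.0 kcal/mol above the complex of the two partners, with C7-C5 at 1.79 Å (bond order 0.70), O6-C8 at 2.31 Å (0.33).

Next, look at the end of the stretch, where the five-membered ring stands closed and both contacts can be read as ordinary bonds. There, at 100% of that stretch the energy is -27.0 kcal/mol, with C7-C5 at 1.52 Å (bond order 0.96), O6-C8 at 1.54 Å (0.86).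

That leaves the question of sequence, which the computed bond orders settle: along the path C7-C5 changes before O6-C8.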